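What is the barrier of this step, and which of its many quoted numbers should I use?

Look at the drawn reaction, `N#CC[N:2]=[N+:6]=[N-:8].O=[N+]([O-])c1cccc(C[C:1]#[CH:3])c1>>N#CC[n:2]1[n:6][n:8][c:1](Cc2cccc([N+](=O)[O-])c2)[cH:3]1`. A cyanomethyl group sits on N2 of the azide. C3 of the alkyne bears its hydrogen, and C1 bears a methylene joined to a benzene ring with a nitro group at the meta position. As drawn, from left to right, this step is a 1,3-dipolar cycloaddition of an azide to an alkyne. The new bonds are N2-C3 and N8-C1. The product holds a five-membered ring.

The forecaster reasoned that the saturated methylene would insulate the triple bond from the nitro group. It reasoned that the alkyne would behave like a plain terminal alkyne. The forecaster judged that the cyanomethyl group would have a small net effect on the barrier. The forecaster concluded that the step would need the ordinary climb of an uncatalysed reaction. The forecaster reasoned that two pi bonds would be traded for two new single bonds. It expected the new ring to add further stabilisation, so the reaction should give off energy.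

Now we need a convention for the energies: unless something else is named, an energy here is an electronic energy at ωB97M-V/def2-TZVP on geometries from B3LYP-D3(BJ)/def2-SVP in the gas phase and a barrier is counted from the separated molecules. The saddle point stands at a barrier of 18.9 kcal/mol above the separated molecules, in electronic energy at ωB97M-V/def2-TZVP//B3LYP-D3(BJ)/def2-SVP in the gas phase. The blind forecast of 25.5 kcal/mol for the barrier in electronic energy above the separated molecules at ωB97M-V/def2-TZVP//B3LYP-D3(BJ)/def2-SVP in the gas phase came out 6.6 kcal/mol too high.

Keep that saddle point and change the kind of energy. The first stop is a barrier of 19.6 kcal/mol above the separated molecules, in electronic energy with zero-point energy at ωB97M-V/def2-TZVP//B3LYP-D3(BJ)/def2-SVP in the gas phase. The next stop is a barrier of 19.3 kcal/mol above the separated molecules, in enthalpy at ωB97M-V/def2-TZVP//B3LYP-D3(BJ)/def2-SVP in the gas phase. Moving on, the calculation yields a barrier of 31.7 kcal/mol above the separated molecules, in free energy (harmonic, 1 atm) at ωB97M-V/def2-TZVP//B3LYP-D3(BJ)/def2-SVP in the gas phase. A different treatment of the low modes brings us to a barrier of 33.2 kcal/mol above the separated molecules, in free energy (low modes after Grimme, 1 atm) at ωB97M-V/def2-TZVP//B3LYP-D3(BJ)/def2-SVP in the gas phase.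

The standard state of a free energy names the pressure or concentration at which every species is taken, and for dissolved species that is a fixed molar concentration. Changing it gives the remaining two values, a barrier of 29.8 kcal/mol above the separated molecules, in free energy (harmonic, 1 M) at ωB97M-V/def2-TZVP//B3LYP-D3(BJ)/def2-SVP in the gas phase and a barrier of 31.3 kcal/mol above the separated molecules, in free energy (low modes after Grimme, 1 M) at ωB97M-V/def2-TZVP//B3LYP-D3(BJ)/def2-SVP in the gas phase.

Now hold the geometries and change the method. One set of structures, the saddle point and the minima on both sides as optimised at B3LYP-D3(BJ)/def2-SVP, gives a barrier in electronic energy above the separated molecules in the gas phase of 12.9 kcal/mol at B3LYP-D3(BJ)/def2-SVP, 12.0 kcal/mol at B3LYP-D3(BJ)/6-31G(d), 16.7 kcal/mol at B3LYP-D3(BJ)/def2-TZVP, 16.2 kcal/mol at PBE0-D3(BJ)/def2-TZVP and 18.9 kcal/mol at ωB97M-V/def2-TZVP. Taken against the geometry's own level, in electronic energy in the gas phase, the change from B3LYP-D3(BJ)/def2-SVP to B3LYP-D3(BJ)/6-31G(d)//B3LYP-D3(BJ)/def2-SVP moves the barrier, counted from the separated molecules, by 0.9 kcal/mol: the two values count as about the same. For the next method, in electronic energy in the gas phase, the change from B3LYP-D3(BJ)/def2-SVP to B3LYP-D3(BJ)/def2-TZVP//B3LYP-D3(BJ)/def2-SVP raises the barrier, counted from the separated molecules, by 3.8 kcal/mol. The remaining comparison runs the same way: in electronic energy in the gas phase, the change from B3LYP-D3(BJ)/def2-SVP to PBE0-D3(BJ)/def2-TZVP//B3LYP-D3(BJ)/def2-SVP raises the barrier, counted from the separated molecules, by 3.3 kcal/mol.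

Last come the continuum models, where the barrier, counted from the separated molecules, rises by 1.6 kcal/mol on the way from the gas phase into a conductor-like polarizable continuum model of acetonitrile, at B3LYP-D3(BJ)/def2-SVP, in electronic energy, while the barrier, counted from the separated molecules, moves by 0.4 kcal/mol on the way from the gas phase into the SMD (solvation model based on density) continuum model of acetonitrile, at B3LYP-D3(BJ)/def2-SVP, in electronic energy: the two values count as about the same. A second pair comes next, where the barrier, counted from the separated molecules, moves by 0.9 kcal/mol on the way from the gas phase into a conductor-like polarizable continuum model of toluene, at B3LYP-D3(BJ)/def2-SVP, in electronic energy: the two values count as about the same, while the barrier, counted from the separated molecules, moves by 0.4 kcal/mol on the way from the gas phase into the SMD (solvation model based on density) continuum model of toluene, at B3LYP-D3(BJ)/def2-SVP, in electronic energy: the two values count as about the same.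

So where does the step lead? The path ends with a reaction energy of -66.2 kcal/mol between the minima at the two ends of the path, in electronic energy at ωB97M-V/def2-TZVP//B3LYP-D3(BJ)/def2-SVP in the gas phase. The same path also shows a reaction energy of -63.6 kcal/mol between the minima at the two ends of the path, in electronic energy at B3LYP-D3(BJ)/def2-SVP in the gas phase. The two sides stand at a reaction energy of -74.4 kcal/mol between the separate, relaxed molecules of the two sides, in electronic energy at ωB97M-V/def2-TZVP//B3LYP-D3(BJ)/def2-SVP in the gas phase. The blind forecast of -60.0 kcal/mol for the reaction energy in electronic energy between the separate, relaxed molecules of the two sides at ωB97M-V/def2-TZVP//B3LYP-D3(BJ)/def2-SVP in the gas phase came out 14.4 kcal/mol too high.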